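A: Begin at the reactant end, with every bond as drawn. The reactant is `[H]/N=[C:3](\[NH:1][C:6]#N)[NH:7]C`. C3 is the central carbon. It carries an imine nitrogen, the nitrogen N1 and the nitrogen N7. N1 bears the cyano carbon C6, and N7 bears a methyl group.

B: And the products?

A: `C[NH:7][C:6]#N` and `N=[C:3]=[NH:1]`. The cyano group ends up on the methylated nitrogen. So N7-C6 forms, N1-C6 breaks and N7-C3 breaks. N1 stays on C3.

B: Then the reacting atoms are N1, C3, N7 and C6. What shape do they make at the transition state?

A: A ring of four atoms. C6 passes from one nitrogen on C3 to the other, and the fragment holding N7 and C6 leaves C3.

B: That leaves me three questions. Where on the path does the transition state lie? How high is it? And does the cleavage at C3 go along with the cyano transfer, or in some order?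

A: Two conventions before anything is quoted. In all that comes, by bond order is meant the Wiberg bond order in the IAO basis. As for energies, barriers are counted from the minimum at the reactant end of the path; unless something else is named they are given in electronic energy, in the gas phase, at B3LYP-D3(BJ)/def2-SVP.

B: Agreed. Take a point in the middle of the path. I want to see how C6 stands between its two nitrogens, and what holds N7 to C3 there.

A: In the computed path, 50% into the stretch of the path in which the bonds change, the electronic energy at B3LYP-D3(BJ)/def2-SVP in the gas phase stands at 55.6 kcal/mol above the minimum at the reactant end of the path; N7-C6 is 1.50 Å long (bond order 0.83), N1-C6 is 1.79 Å long (0.51), N7-C3 is 1.53 Å long (0.80).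

B: That point sits close to the top, I take it. Where exactly is the saddle point?

A: According to the calculation, the transition state lies at 56% of the stretch of the path in which the bonds change. By another measure, judged by how far the bond changes have come, the transition state is central.

B: And the height?

A: The path's own top corresponds to a barrier of 56.3 kcal/mol in electronic energy above the minimum at the reactant end of the path at B3LYP-D3(BJ)/def2-SVP in the gas phase. A single-point energy on the same geometries gives a barrier of 55.2 kcal/mol in electronic energy above the minimum at the reactant end of the path at ωB97M-V/def2-TZVP//B3LYP-D3(BJ)/def2-SVP in the gas phase.

B: Now the order. How does the bond from N7 to C3 compare with the new bond from N7 to C6?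

A: The bond orders show that along the path N7-C3 lags behind N7-C6. For the old cyano bond, along the path N1-C6 changes before N7-C3.

B: Can you put positions on that?

A: Yes: N7-C6 reaches half of its change at 39% of the stretch of the path in which the bonds change, and N7-C3 reaches half of its change at 75% of that stretch.

B: Does that mean an intermediate somewhere between?

A: The profile answers that: the path has a single stage.

B: Then show me the product end. What I want to look at is the separation of N7 from C3, and what is left between N1 and C6.

A: At the close of the stretch, 99% into the stretch of the path in which the bonds change, the electronic energy at B3LYP-D3(BJ)/def2-SVP in the gas phase stands at 37.5 kcal/mol above the minimum at the reactant end of the path; N7-C6 is 1.34 Å long (bond order 1.16), N1-C6 is 2.71 Å long (0.01), N7-C3 is 2.19 Å long (0.12).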